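The ring of atoms in which the bonds change has six members at the saddle point of the step `C[C:4](=[NH:9])[O:3][CH2:1]/[CH:6]=[CH:5]/c1ccccc1F>>C[C:4]([NH:9][C@@H:5](c1ccccc1F)[CH:6]=[CH2:1])=[O:3]`: N9, C4, O3, C1, C6 and C5, and its shape is a chair. The step drawn here, read from left to right, is a [3,3]-sigmatropic rearrangement of an allylic imidate to an amide (the Overman type). In the reactant, O3 joins C4 to C1, N9 is double-bonded to C4, and a double bond joins C6 to C5, the carbon that carries the fluorophenyl group. Reading across the arrow, the new bond N9-C5 forms and O3-C1 breaks. As drawn, C4-O3 rises to a double bond, N9-C4 drops to a single bond, C1-C6 rises to a double bond and C6-C5 drops to a single bond.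

The saddle point and the minima on both sides were optimised at B3LYP-D3(BJ)/def2-SVP, and each further level named below is a single point on those geometries. How high is the barrier at the geometry's own level? What does each further level give for the same saddle point and for the reaction energy? By how much does each barrier differ from the one at the geometry's own level?

For the energies that follow, energies are given in electronic energy at B3LYP-D3(BJ)/def2-SVP in the gas phase and a barrier is counted from the reactant at its lowest located minimum, unless something else is named. The starting point is a barrier of 37.0 kcal/mol above the reactant at its lowest located minimum, in electronic energy at B3LYP-D3(BJ)/def2-SVP in the gas phase. A second basis set with the same method comes to a barrier of 34.7 kcal/mol above the reactant at its lowest located minimum, in electronic energy at B3LYP-D3(BJ)/def2-TZVP//B3LYP-D3(BJ)/def2-SVP in the gas phase. That basis set with another functional brings a barrier of 38.7 kcal/mol above the reactant at its lowest located minimum, in electronic energy at PBE0-D3(BJ)/def2-TZVP//B3LYP-D3(BJ)/def2-SVP in the gas phase. A further basis set enters with a barrier of 39.5 kcal/mol above the reactant at its lowest located minimum, in electronic energy at B3LYP/6-31G(d)//B3LYP-D3(BJ)/def2-SVP in the gas phase. That basis set with another functional comes to a barrier of 44.6 kcal/mol above the reactant at its lowest located minimum, in electronic energy at M06-2X/6-31G(d)//B3LYP-D3(BJ)/def2-SVP in the gas phase. The sixth level, with a basis set of its own, brings a barrier of 40.3 kcal/mol above the reactant at its lowest located minimum, in electronic energy at ωB97X-D/6-311+G(d,p)//B3LYP-D3(BJ)/def2-SVP in the gas phase.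

Now the reaction energies, in the same order of levels. The step from the reactant to the amide carries a reaction energy of -14.8 kcal/mol between the reactant and the product, each at its lowest located minimum, in electronic energy at B3LYP-D3(BJ)/def2-SVP in the gas phase. The second entry is a reaction energy of -13.4 kcal/mol between the reactant and the product, each at its lowest located minimum, in electronic energy at B3LYP-D3(BJ)/def2-TZVP//B3LYP-D3(BJ)/def2-SVP in the gas phase. The third entry is a reaction energy of -13.7 kcal/mol between the reactant and the product, each at its lowest located minimum, in electronic energy at PBE0-D3(BJ)/def2-TZVP//B3LYP-D3(BJ)/def2-SVP in the gas phase. Next comes a reaction energy of -10.5 kcal/mol between the reactant and the product, each at its lowest located minimum, in electronic energy at B3LYP/6-31G(d)//B3LYP-D3(BJ)/def2-SVP in the gas phase. The fifth entry is a reaction energy of -11.9 kcal/mol between the reactant and the product, each at its lowest located minimum, in electronic energy at M06-2X/6-31G(d)//B3LYP-D3(BJ)/def2-SVP in the gas phase. The sixth entry is a reaction energy of -16.4 kcal/mol between the reactant and the product, each at its lowest located minimum, in electronic energy at ωB97X-D/6-311+G(d,p)//B3LYP-D3(BJ)/def2-SVP in the gas phase.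

Each barrier can now be placed beside the one at the geometry's own level, again level by level. For the second basis set, set against B3LYP-D3(BJ)/def2-SVP, B3LYP-D3(BJ)/def2-TZVP//B3LYP-D3(BJ)/def2-SVP lowers the barrier, counted from the reactant at its lowest located minimum, by 2.3 kcal/mol; both barriers are in electronic energy in the gas phase. With the next level in the sequence, set against B3LYP-D3(BJ)/def2-SVP, PBE0-D3(BJ)/def2-TZVP//B3LYP-D3(BJ)/def2-SVP raises the barrier, counted from the reactant at its lowest located minimum, by 1.7 kcal/mol; both barriers are in electronic energy in the gas phase. The next entry is a single point in a further basis set: set against B3LYP-D3(BJ)/def2-SVP, B3LYP/6-31G(d)//B3LYP-D3(BJ)/def2-SVP raises the barrier, counted from the reactant at its lowest located minimum, by 2.5 kcal/mol (this shift includes the effect of dropping the dispersion correction); both barriers are in electronic energy in the gas phase. For the same basis set with another functional, set against B3LYP-D3(BJ)/def2-SVP, M06-2X/6-31G(d)//B3LYP-D3(BJ)/def2-SVP raises the barrier, counted from the reactant at its lowest located minimum, by 7.6 kcal/mol; both barriers are in electronic energy in the gas phase. For the sixth level, set against B3LYP-D3(BJ)/def2-SVP, ωB97X-D/6-311+G(d,p)//B3LYP-D3(BJ)/def2-SVP raises the barrier, counted from the reactant at its lowest located minimum, by 3.3 kcal/mol; both barriers are in electronic energy in the gas phase.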